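I start with the drawing: `[CH:8]#[N+:4][NH-:5].C[C:6](C1CCCC1)=[CH2:9]>>C[C@:6]1(C2CCCC2)[CH:8]=[N:4][NH:5][CH2:9]1`. C6 carries a methyl group and a cyclopentyl group. C9 is a bare methylene end. C8 carries one hydrogen. N5 carries one hydrogen and the formal negative charge. N4 sits between them with the formal positive charge.

As drawn, from left to right, this step is a 1,3-dipolar cycloaddition of a nitrile imine to an alkene.

Two bonds form: C8-C6 and N5-C9. C6-C9 drops to a single bond, and C8-N4 drops from a triple to a double bond. The ring that closes has five atoms: C6, C8, N4, N5 and C9.

What would one expect from this? The forecaster judged the dipole to be very reactive. It reasoned that joining C8 to the substituted carbon C6 would raise the barrier somewhat. It argued that the methyl and cyclopentyl groups would press against the incoming carbon. The dipole's reactivity should still keep the barrier down. The forecaster expected the step to release energy because two pi bonds are traded for two new single bonds. It reasoned that a carbon with four carbon neighbours would give some of that gain back.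

Now I need an energy. The level is ωB97M-V/def2-TZVP//B3LYP-D3(BJ)/def2-SVP in the gas phase, the energies are given in electronic energy and a barrier is counted from the separated molecules, unless something else is named. I go straight to the saddle point, and the calculation finds a barrier of 10.9 kcal/mol at ωB97M-V/def2-TZVP//B3LYP-D3(BJ)/def2-SVP in the gas phase, in electronic energy, above the separated molecules.

The blind forecast of 13.0 kcal/mol for the barrier in electronic energy above the separated molecules at ωB97M-V/def2-TZVP//B3LYP-D3(BJ)/def2-SVP in the gas phase turned out 2.1 kcal/mol too high.

I move the zero next. The same saddle point also stands at a barrier of 16.1 kcal/mol at ωB97M-V/def2-TZVP//B3LYP-D3(BJ)/def2-SVP in the gas phase, in electronic energy, above the complex of the two partners. How far apart do the two zeros lie? Counted from the complex of the two partners the barrier in electronic energy at B3LYP-D3(BJ)/def2-SVP in the gas phase is 7.1 kcal/mol higher than counted from the separated molecules. The depth of the complex is no sharp number here: in a double-zeta basis close partners borrow each other's basis functions, and that lowers both the complex and the transition state by a few kcal/mol against the separated molecules.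

Now I keep the structures and change the method. One set of structures, the saddle point and the minima on both sides as optimised at B3LYP-D3(BJ)/def2-SVP, gives a barrier in electronic energy above the separated molecules in the gas phase of 7.5 kcal/mol at B3LYP-D3(BJ)/def2-SVP, 9.8 kcal/mol at B3LYP-D3(BJ)/def2-TZVP, 12.5 kcal/mol at M06-2X/def2-TZVP, 10.3 kcal/mol at ωB97X-D/def2-SVP and 10.9 kcal/mol at ωB97M-V/def2-TZVP. I take the shifts one at a time. Set against B3LYP-D3(BJ)/def2-SVP, B3LYP-D3(BJ)/def2-TZVP//B3LYP-D3(BJ)/def2-SVP raises the barrier, counted from the separated molecules, by 2.3 kcal/mol; both barriers are in electronic energy in the gas phase. The second comparison: set against B3LYP-D3(BJ)/def2-SVP, ωB97X-D/def2-SVP//B3LYP-D3(BJ)/def2-SVP raises the barrier, counted from the separated molecules, by 2.8 kcal/mol; both barriers are in electronic energy in the gas phase. The third: set against B3LYP-D3(BJ)/def2-SVP, M06-2X/def2-TZVP//B3LYP-D3(BJ)/def2-SVP raises the barrier, counted from the separated molecules, by 5.0 kcal/mol; both barriers are in electronic energy in the gas phase.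

Last, I put a continuum around the molecules. I take four cases in turn. First, going from the gas phase to a conductor-like polarizable continuum model of acetonitrile at B3LYP-D3(BJ)/def2-SVP, in electronic energy, raises the barrier, counted from the separated molecules, by 2.4 kcal/mol. Next, going from the gas phase to the SMD (solvation model based on density) continuum model of acetonitrile at B3LYP-D3(BJ)/def2-SVP, in electronic energy, raises the barrier, counted from the separated molecules, by 1.5 kcal/mol. Then, going from the gas phase to a conductor-like polarizable continuum model of toluene at B3LYP-D3(BJ)/def2-SVP, in electronic energy, raises the barrier, counted from the separated molecules, by 1.4 kcal/mol. Finally, going from the gas phase to the SMD (solvation model based on density) continuum model of toluene at B3LYP-D3(BJ)/def2-SVP, in electronic energy, moves the barrier, counted from the separated molecules, by 0.6 kcal/mol: the two values count as about the same.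

Where does the step lead? The step has a -66.0 kcal/mol reaction energy at ωB97M-V/def2-TZVP//B3LYP-D3(BJ)/def2-SVP in the gas phase, in electronic energy, between the separate, relaxed molecules of the two sides. The path has a -60.6 kcal/mol reaction energy at ωB97M-V/def2-TZVP//B3LYP-D3(BJ)/def2-SVP in the gas phase, in electronic energy, between the minima at the two ends of the path. The same path shows a -53.3 kcal/mol reaction energy at B3LYP-D3(BJ)/def2-SVP in the gas phase, in electronic energy, between the minima at the two ends of the path. The blind forecast of -52.0 kcal/mol for the reaction energy in electronic energy between the separate, relaxed molecules of the two sides at ωB97M-V/def2-TZVP//B3LYP-D3(BJ)/def2-SVP in the gas phase turned out 14.0 kcal/mol too high.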